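Which groups sit on or next to the reacting atoms? The step as drawn is `FC(F)(F)[C:9]1=[CH:3][CH2:5][N:7]=[N:1][C@@H:6]1c1ccccc1>>FC(F)(F)/[C:9]([CH:3]=[CH2:5])=[CH:6]/c1ccccc1.[N:7]#[N:1]`.

As drawn, from left to right, this step is a retro-Diels-Alder loss of dinitrogen from a 3,6-dihydropyridazine to a diene.

What does the ring of the reactant `FC(F)(F)[C:9]1=[CH:3][CH2:5][N:7]=[N:1][C@@H:6]1c1ccccc1` hold? It has six atoms, four carbons and two nitrogens. C6 bears a phenyl group and one hydrogen, and it is drawn as a stereocentre. C9 stands next to C6 and bears the trifluoromethyl group. A double bond joins C9 to C3, which carries one hydrogen. C5 is a methylene carbon bonded to C3. N1 is bonded to C6, N7 is bonded to C5, and a double bond joins N1 to N7.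

Which bonds are lost? Two bonds break, C5-N7 and C6-N1, and the ring opens at both. Each nitrogen then has the other as its one partner. N1 and N7 leave as dinitrogen, `N#N`, joined by a triple bond.

What becomes of the four ring carbons? They form the open chain of the diene `[CH2:5]=[CH:3]/[C:9](=[CH:6]\c1ccccc1)C(F)(F)F`. C5-C3 rises to a double bond. C9-C6 rises to a double bond. C3-C9 drops to a single bond.

Where do the groups stand in the diene? C5 is its unsubstituted methylene end, and C6, with the phenyl group, is its other end. The trifluoromethyl group stands on the inner carbon C9. The stereocentre at C6 is gone, and the C9-C6 double bond is drawn with a defined geometry.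

Barriers are heights above the reactant at its lowest located minimum; the barriers told here are electronic energies, all at B3LYP-D3(BJ)/def2-SVP; every structure stays as optimised in the gas phase; a solvent model changes the energy alone.

The barrier of this step is 9.4 kcal/mol in the gas phase, 11.5 kcal/mol in a conductor-like polarizable continuum model of acetonitrile, a shift of +2.1 kcal/mol with the change of medium.

Among the steps counted for the class, 345 in all, the median of the shifts is +1.9 kcal/mol, and +0.8 kcal/mol to +2.3 kcal/mol is the span of eight in ten; this step is one of the counted; it lies within that span.

If a further step of this class is in question, the barrier in the conductor-like model of acetonitrile is estimated as the one in the gas phase plus 1.9 kcal/mol; the margin that goes with the estimate is 1.1 kcal/mol (so far does the span reach from its median); that margin is on the change of medium alone; at 1.1 kcal/mol the margin is over half of the median's 1.9 kcal/mol: the rule says which way the barrier shifts rather than how far.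

Worked through for this step, 9.4 kcal/mol plus 1.9 kcal/mol equals 11.3 kcal/mol, and the calculation in the conductor-like model of acetonitrile has 11.5 kcal/mol, and that leaves 0.2 kcal/mol, inside the margin; the barrier in the gas phase, left as it is, lies 2.1 kcal/mol from the value computed in the conductor-like model of acetonitrile.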